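Around the reacting atoms of the step `FC(F)c1cc[c:5]([O:6]/[CH:1]=[N:9]/c2ccccc2)cc1>>FC(F)c1cc[c:5]([N:9](c2ccccc2)[CH:1]=[O:6])cc1`, the drawn structures place three groups: a benzene ring carrying a difluoromethyl group is attached through C5 to O6, one hydrogen sits on C1, and an unsubstituted phenyl group sits on N9. As drawn, from left to right, this step is a Chapman rearrangement. The reactant is a formimidate. Its central carbon, C1, carries that hydrogen, a single bond to O6 and a double bond to N9. O6 links this carbon to the ring carbon C5, and the three atoms O6, C1 and N9 form the chain that separates the two rings. The difluoromethyl group stands para to C5, three ring bonds from that reacting carbon, and is attached to none of the labelled atoms. N9 carries no hydrogen in the reactant; its neighbours are C1 and the phenyl group. Reactant and product are isomers, and both are drawn as neutral molecules. Four bonds between labelled atoms change. C5-N9 forms, and C5-O6 breaks. O6-C1 rises to a double bond, and C1-N9 drops to a single bond. The ring that holds C5 stays intact, with its difluoromethyl group in place, and the phenyl group stays on N9. The hydrogen stays on C1. The two drawn structures give the two ends of the step and leave the sequence of these changes open. New in the product is the bond that joins C5 directly to nitrogen: N9 now bears both aryl rings and C1, and C1 has become a formyl carbon with O6 as its carbonyl oxygen. On geometries from B3LYP-D3(BJ)/def2-SVP throughout: electronic energies in the gas phase, with barriers from the reactant at its lowest located minimum. From B3LYP-D3(BJ)/def2-SVP to B3LYP-D3(BJ)/def2-TZVP this step's barrier goes from 43.7 kcal/mol to 41.4 kcal/mol: by -2.3 kcal/mol. In its class, 117 steps computed alike, the same change comes to -0.5 kcal/mol in the median and to between -1.8 kcal/mol and +0.1 kcal/mol in eight of ten: this step lies under the lower end of that span. A small median move, -0.5 kcal/mol: what counts on a next step of this class computed alike is the allowance, 1.3 kcal/mol around the barrier at B3LYP-D3(BJ)/def2-SVP with the median added: it held in eight of ten or more of these steps. For this step the sum did not come within the allowance: 43.2 kcal/mol, 1.8 kcal/mol from its barrier at B3LYP-D3(BJ)/def2-TZVP; with nothing added the two barriers lie 2.3 kcal/mol apart; this step is itself among the 117 steps counted.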